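Given `C[O:8]/[C:6](C)=N\[C:1](N)=[CH:3]\C>>C[O:8][CH:3](C)[C:1]1(N)N=[C:6]1C`, with C6-C1 and C3-O8 to be made and C6-O8 to be broken, how high is the barrier of this step, and where does it stand among its like? A carbon-carbon bond forms, a carbon-oxygen bond forms, a carbon-oxygen bond breaks and a carbon-carbon double bond becomes a single bond: this step and the other members of its class, steps that start from one molecule, taken from a public data set and computed anew, share this pattern of bonds. The sorting looks at the changing bonds and at which of them share an atom, at nothing beyond in the molecule; the members hold up to 10 non-hydrogen atoms. The reactant `C/[CH:3]=[C:1](N)/N=[C:6](/C)[O:8]C` is an open chain in which one nitrogen links C1 and C6. C6 carries a methyl group and a methoxy group, attached through O8, and a double bond joins C6 to that nitrogen. C1 carries an amino group and a double bond to C3, and C3 carries one hydrogen and a methyl group. C6 and C1 both stand next to the nitrogen, so a bond between them closes a ring of three atoms. The methoxy group passes from C6 to C3, and C1-C3 drops to a single bond. In the product `C[O:8][CH:3](C)[C:1]1(N)N=[C:6]1C` the new ring holds C1, C6 and the nitrogen. C1 is now a ring carbon bearing the amino group and a side chain that starts at C3. C3 now bears O8 beside its hydrogen and its methyl group, and C6 bears no oxygen. Gas phase, electronic energies, barriers from the minimum at the reactant end of the path; the geometries come from B3LYP-D3(BJ)/def2-SVP. Between M06-2X/def2-TZVP and ωB97M-V/def2-TZVP this step's barrier moves by -3.1 kcal/mol: from 89.2 kcal/mol to 86.1 kcal/mol. That move has a median of -2.7 kcal/mol in its class (125 steps computed alike) and runs from -3.8 kcal/mol to -1.8 kcal/mol in eight of ten: this step lies inside that span. For a next step computed alike expect the barrier at ωB97M-V/def2-TZVP within 1.1 kcal/mol of its barrier at M06-2X/def2-TZVP plus the class's median: of the steps counted, eight of ten or more bear that out. Taken as it is, this step's barrier at M06-2X/def2-TZVP misses the one at ωB97M-V/def2-TZVP by 3.1 kcal/mol; with the median added it reads 86.5 kcal/mol and misses by 0.4 kcal/mol: within the allowance. The 125 steps counted include this step.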